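Start with what sits on the reacting carbons. The diene `[CH2:6]=[CH:7]/[CH:3]=[CH:4]/F` carries a fluorine on its terminus C4, and its other terminus C6 is a plain methylene end. The partner `O=C1[CH:5]=[C:1](Cl)CCC1` is a six-membered ring ketone whose double bond C5-C1 lies next to the carbonyl group, with C5 joined to the carbonyl carbon and C1 bearing a chlorine. C6-C5 forms and C4-C1 forms, so a second six-membered ring is fused onto the ketone ring, giving `O=C1CCC[C@@:1]2(Cl)[C@@H:5]1[CH2:6][CH:7]=[CH:3][C@@H:4]2F`. C1 ends up bonded to four non-hydrogen neighbours, with the fluorine-bearing C4 next door. The path treated is the exo one.

The forecaster reasoned that the conjugated ketone helps the alkene to react and that the chlorine adds some further pull. It expected the fluorine to deactivate the diene mildly. The forecaster thought that joining the fluorinated end to the chlorinated carbon of a trisubstituted alkene would be demanding and should push the barrier above that of a plain diene with an open enone. For the reaction energy, the forecaster argued that trading two pi bonds for two sigma bonds should release a good deal of energy, and that the new fully substituted centre and the lost conjugation of the enone would take some of it back.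

For the energies, the level is ωB97M-V/def2-TZVP//B3LYP-D3(BJ)/def2-SVP in the gas phase and the energies are given in electronic energy, unless something else is named; a barrier is counted from the separated molecules. On the height of the climb, the blind forecast of 22.0 kcal/mol for the barrier in electronic energy above the separated molecules at ωB97M-V/def2-TZVP//B3LYP-D3(BJ)/def2-SVP in the gas phase was 2.0 kcal/mol too low, which counts as a hit. The blind forecast of -32.0 kcal/mol for the reaction energy in electronic energy between the separate, relaxed molecules of the two sides at ωB97M-V/def2-TZVP//B3LYP-D3(BJ)/def2-SVP in the gas phase was 11.5 kcal/mol too high.

The same saddle point can be quoted in other kinds of energy. For the zero-point correction, going from electronic energy to electronic energy with zero-point energy at B3LYP-D3(BJ)/def2-SVP in the gas phase raises the barrier, counted from the separated molecules, by 1.6 kcal/mol. Next, going from electronic energy to enthalpy at B3LYP-D3(BJ)/def2-SVP in the gas phase moves the barrier, counted from the separated molecules, by 0.7 kcal/mol, which counts as about the same. The free energy of activation is the difference in free energy between the saddle point and the starting molecules, with the thermal and entropy terms of both counted in. In that step, going from electronic energy to free energy (harmonic, 1 atm) at B3LYP-D3(BJ)/def2-SVP in the gas phase raises the barrier, counted from the separated molecules, by 15.4 kcal/mol. With the low modes treated differently, the calculation arrives at a barrier in free energy (low modes after Grimme, 1 atm) above the separated molecules at ωB97M-V/def2-TZVP//B3LYP-D3(BJ)/def2-SVP in the gas phase that comes to 39.8 kcal/mol. Changing the standard state leads to a barrier in free energy (low modes after Grimme, 1 M) above the separated molecules at ωB97M-V/def2-TZVP//B3LYP-D3(BJ)/def2-SVP in the gas phase that comes to 37.9 kcal/mol.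

Then there is the choice of method: on the geometries optimised at B3LYP-D3(BJ)/def2-SVP, the saddle point's and those of the minima on both sides, the barrier in electronic energy above the separated molecules in the gas phase comes to 17.2 kcal/mol at B3LYP-D3(BJ)/def2-SVP, 19.9 kcal/mol at PBE0-D3(BJ)/def2-TZVP, 24.1 kcal/mol at ωB97X-D/6-311+G(d,p), 26.5 kcal/mol at ωB97X-D/def2-TZVP and 24.0 kcal/mol at ωB97M-V/def2-TZVP.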